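Question: how high is the barrier when `[H]/N=[CH:9]\[CH3:8]` hands two hydrogen atoms to `[CH2:6]=[C:3](C)C`, and what does the transition state look like?

The forecaster thought at once of a double hydrogen transfer between two neutral closed-shell molecules, and it reasoned that such a transfer should be costly. The forecaster argued that two strong bonds to hydrogen would have to be stretched at once while the new pi bond of the hydrogen-giving molecule would be only partly there. It reasoned that nothing in the products would pay for this, and that the cumulated product should leave the reaction close to thermoneutral or a little unfavourable. The forecaster judged that the two methyl groups on C3 and the nitrogen lone pair would give only slight help. On the geometry, the forecaster expected both breaking bonds to be stretched but still intact at the saddle point. It reasoned that the bond from the imine carbon C9 should be the stronger of the two, and it expected that bond to be somewhat the longer one at the saddle point. The forecaster concluded that a nearly thermoneutral reaction with balanced making and breaking of bonds would put the transition state midway along the path.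

Now the structures as drawn. To name the molecules, partner A is `[H]/N=[CH:9]\[CH3:8]`, which bears H8, H9, C8 and C9, and partner B is `[CH2:6]=[C:3](C)C`, which bears C3 and C6. C9-H9 breaks and C8-H8 breaks on one molecule. C3-H9 forms and C6-H8 forms on the other. C8-C9 rises to a double bond, and C3-C6 drops to a single bond. The products are `C=C=N` and `CC(C)C`. The reacting atoms form a ring of six atoms at the transition state.

The geometry comes next. At the start, the optimised structure has C9-H9 at 1.10 Å at the reactant end of the path and C8-H8 at 1.10 Å. At the saddle point the imine carbon keeps C9-H9 at 1.31 Å at the transition state. For this bond, the forecast of 1.44 Å for C9-H9 is 0.13 Å longer than the calculated value and counts as a hit. The methyl carbon shows C8-H8 at 1.50 Å. The forecast of 1.38 Å for C8-H8 is 0.12 Å shorter than the calculated value and counts as a hit. But the guess that C9-H9 would be the longer breaking bond at the saddle point does not hold: it is the shorter one. The two new bonds appear as C3-H9 at 1.39 Å and C6-H8 at 1.31 Å. The motion across the saddle point has a single imaginary frequency of 1498i cm-1.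

How far have the bonds come? A convention is needed here: charges are IAO charges and bond orders are Wiberg bond orders in the IAO basis, at B3LYP-D3(BJ)/def2-SVP. In the calculation, on average the four forming and breaking bonds stand at 52% of their change in bond order at the transition state. As to where the saddle point lies on the path, the blind forecast that the transition state would be central holds: the transition state is central.

What remains is the energy. As a convention, energies are given in electronic energy at ωB97M-V/def2-TZVP//B3LYP-D3(BJ)/def2-SVP in the gas phase, unless something else is named, and a barrier is counted from the complex of the two partners. The cost of deforming the two molecules is uneven: the electronic distortion energy of partner A at B3LYP-D3(BJ)/def2-SVP in the gas phase, 64.0 kcal/mol, is larger than that of partner B, 18.9 kcal/mol. Against that cost stands an electronic interaction energy of -28.4 kcal/mol between the two distorted partners at the transition state at B3LYP-D3(BJ)/def2-SVP in the gas phase. The ends of the path are separated by a 6.7 kcal/mol reaction energy in electronic energy between the minima at the two ends of the path at ωB97M-V/def2-TZVP//B3LYP-D3(BJ)/def2-SVP in the gas phase. The climb itself comes out as a barrier of 67.8 kcal/mol in electronic energy above the complex of the two partners at ωB97M-V/def2-TZVP//B3LYP-D3(BJ)/def2-SVP in the gas phase. On the height of that climb, the blind forecast of 52.0 kcal/mol for the barrier in electronic energy above the complex of the two partners at ωB97M-V/def2-TZVP//B3LYP-D3(BJ)/def2-SVP in the gas phase lies 15.8 kcal/mol under the calculated value.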